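What does this step do to its atoms, and what can its barrier tell me about a further step of the same class?

Start with the drawing, `COC(=O)C[N+:3]([BH3-:7])=[CH2:4]>>COC(=O)C[N:3]([BH2:7])[CH3:4]`, and look at what sits around the reacting atoms. N3 bears a formal positive charge and has three neighbours: B7, C4 and a methylene carbon that leads to the ester group. C4 is a terminal carbon with two hydrogens, doubly bonded to N3. B7 bears a formal negative charge and three hydrogens, one of them H7.

As drawn, from left to right, this step is a hydride shift from boron to carbon in the Lewis adduct of a borane and an imine.

The step starts from the Lewis adduct of the borane and the imine, and the B-N bond stays; the saddle point and the path are computed here for that adduct alone, in the gas phase.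

Now follow H7. It passes from B7 to C4: B7-H7 breaks and H7-C4 forms. C4-N3 drops to a single bond, and C4 ends as a methyl group on N3. B7 is left with two hydrogens. The product carries no formal charge on N3 or B7.

Nothing was optimised in a solvent model: the gas-phase geometries are kept, and the energy in such a model is computed on them as they are; each barrier stands above the reactant at its lowest located minimum; barriers are told in electronic energy, at B3LYP-D3(BJ)/def2-SVP.

This step has a barrier of 27.9 kcal/mol in the gas phase and one of 29.8 kcal/mol in a conductor-like polarizable continuum model of toluene; that makes a shift of +1.9 kcal/mol.

Looking at all 108 counted steps of this class, the shift of the barrier has +1.4 kcal/mol as its median and +1.0 kcal/mol to +1.8 kcal/mol as the span of eight in ten; this step belongs to those counted and lies above that span.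

With a further step of the class in view, add 1.4 kcal/mol to the value in the gas phase, and the result estimates that step's barrier in the conductor-like model of toluene, in most cases within 0.4 kcal/mol (so far does the span reach from its median); such a margin leaves the continuum model's own error aside.

On the present step 27.9 kcal/mol plus 1.4 kcal/mol comes out at 29.3 kcal/mol; the barrier computed in the conductor-like model of toluene is 29.8 kcal/mol, and that leaves 0.5 kcal/mol, outside the margin; with nothing added the gap would be 1.9 kcal/mol.

How often such an estimate holds was counted on some computed cases of the class; for further cases it may hold less often.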